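You asked: how high is the barrier when this ring gives up its sulfur dioxide, and which of the many possible numbers is meant by that word?

Begin with the drawing: `C[Si](C)(C)[C:2]1=[CH:4][CH2:9][S:3](=O)(=O)[C@@H:8]1C>>C[Si](C)(C)/[C:2](=[CH:8]/C)[CH:4]=[CH2:9].O=[S:3]=O`. C2 carries the trimethylsilyl group. C8 stands next to it, carries a methyl group and is bonded to S3. S3 holds two oxygens and is also bonded to C9, a methylene carbon. The ring has five atoms, and its double bond lies between C2 and C4. Comparing the two sides, C8-S3 and C9-S3 break, C8-C2 rises to a double bond, C4-C9 rises to a double bond, and C2-C4 drops to a single bond. The step drawn here, read from left to right, is a cheletropic loss of sulfur dioxide from a 3-sulfolene to a diene.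

What might one estimate from this alone? The forecaster reasoned that the methyl group on C8 should weaken the C8-S3 bond a little and stabilize the new alkene carbon. It reasoned that the trimethylsilyl group on C2 should also ease the barrier slightly. The forecaster expected a mildly endothermic step since two carbon-sulfur sigma bonds should not be fully repaid by one extra pi bond.

Now to the numbers. Barriers are counted from the reactant at its lowest located minimum; unless something else is named they are given in electronic energy, in the gas phase, at ωB97M-V/def2-TZVP//B3LYP-D3(BJ)/def2-SVP. The calculation places the climb at a 37.9 kcal/mol barrier in electronic energy above the reactant at its lowest located minimum at ωB97M-V/def2-TZVP//B3LYP-D3(BJ)/def2-SVP in the gas phase. The blind forecast of 32.0 kcal/mol for the barrier in electronic energy above the reactant at its lowest located minimum at ωB97M-V/def2-TZVP//B3LYP-D3(BJ)/def2-SVP in the gas phase lies 5.9 kcal/mol under the calculated value.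

Let us now change the kind of energy, one term at a time. With zero-point energy included, the figure becomes a 36.0 kcal/mol barrier in electronic energy with zero-point energy above the reactant at its lowest located minimum at ωB97M-V/def2-TZVP//B3LYP-D3(BJ)/def2-SVP in the gas phase. Enthalpy brings a 36.3 kcal/mol barrier in enthalpy above the reactant at its lowest located minimum at ωB97M-V/def2-TZVP//B3LYP-D3(BJ)/def2-SVP in the gas phase.

The free energy of activation is the free-energy difference between the saddle point and the reactant, the quantity that enters a rate expression. The harmonic treatment gives a 35.9 kcal/mol barrier in free energy (harmonic, 1 atm) above the reactant at its lowest located minimum at ωB97M-V/def2-TZVP//B3LYP-D3(BJ)/def2-SVP in the gas phase. Treating the low modes after Grimme yields a 35.7 kcal/mol barrier in free energy (low modes after Grimme, 1 atm) above the reactant at its lowest located minimum at ωB97M-V/def2-TZVP//B3LYP-D3(BJ)/def2-SVP in the gas phase. With the standard state changed, the harmonic figure is a 35.9 kcal/mol barrier in free energy (harmonic, 1 M) above the reactant at its lowest located minimum at ωB97M-V/def2-TZVP//B3LYP-D3(BJ)/def2-SVP in the gas phase, and the low-mode figure is a 35.7 kcal/mol barrier in free energy (low modes after Grimme, 1 M) above the reactant at its lowest located minimum at ωB97M-V/def2-TZVP//B3LYP-D3(BJ)/def2-SVP in the gas phase.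

There remains the starting point of the count. From the minimum at the reactant end of the path, the climb comes out as a 37.9 kcal/mol barrier in electronic energy above the minimum at the reactant end of the path at ωB97M-V/def2-TZVP//B3LYP-D3(BJ)/def2-SVP in the gas phase.

Where does the step lead? The path shows a reaction energy of 0.5 kcal/mol in electronic energy between the minima at the two ends of the path at B3LYP-D3(BJ)/def2-SVP in the gas phase. The same path has a reaction energy of 15.0 kcal/mol in electronic energy between the minima at the two ends of the path at ωB97M-V/def2-TZVP//B3LYP-D3(BJ)/def2-SVP in the gas phase. The two sides show a reaction energy of 21.9 kcal/mol in electronic energy between the separate, relaxed molecules of the two sides at ωB97M-V/def2-TZVP//B3LYP-D3(BJ)/def2-SVP in the gas phase. The blind forecast of 4.0 kcal/mol for the reaction energy in electronic energy between the separate, relaxed molecules of the two sides at ωB97M-V/def2-TZVP//B3LYP-D3(BJ)/def2-SVP in the gas phase lies 17.9 kcal/mol under the calculated value.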